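The bonds to be made and broken are named by the atom labels of the reaction as drawn, `[CH3:9][OH:1].C/[N:8]=[CH:6]/c1cccnc1>>[CH2:9]=[O:1].C[NH:8][CH2:6]c1cccnc1`. As drawn, from left to right, this step is an uncatalysed transfer of two hydrogens from an alcohol to an imine. On the left stand methanol, `[CH3:9][OH:1]`, and the imine `C/[N:8]=[CH:6]/c1cccnc1`; on the right stand formaldehyde, `[CH2:9]=[O:1]`, and the amine `C[NH:8][CH2:6]c1cccnc1`. H9-C6 and H1-N8 are new on the product side, and H9-C9 and O1-H1 are gone: H9 passes from C9 to C6, and H1 passes from O1 to N8. In methanol, C9 carries O1 and three hydrogens, and O1 carries one hydrogen. In formaldehyde, C9 carries two hydrogens, and C9-O1 rises to a double bond. In the imine, C6 carries one hydrogen and a six-membered ring of five carbons and one nitrogen; one ring carbon separates the point of attachment from the ring nitrogen. N8 carries a methyl group and is joined to C6 by a double bond, and C6-N8 drops to a single bond. In the amine, C6 carries two hydrogens and the ring, and N8 carries one hydrogen and the methyl group. By reaction energy is meant the difference between the separate, relaxed molecules of the two sides; the comparison is of electronic energies in the gas phase; both levels are run on one set of geometries, from B3LYP-D3(BJ)/def2-SVP. This step's reaction energy reads 2.8 kcal/mol at B3LYP-D3(BJ)/def2-SVP and 5.1 kcal/mol at B3LYP-D3(BJ)/def2-TZVP: the reaction energy shifts by +2.3 kcal/mol. Within the class, over 168 counted steps, the median shift is +2.1 kcal/mol and eight of ten fall between +1.2 kcal/mol and +3.2 kcal/mol; this step is among those counted and lies inside that span. On a further step of the class, add 2.1 kcal/mol to its reaction energy at B3LYP-D3(BJ)/def2-SVP to estimate the one at B3LYP-D3(BJ)/def2-TZVP, give or take 1.1 kcal/mol, that span's farthest reach from its median; such a margin covers the move from one level to the other and says nothing of the error left at the second. For this step the rule yields 2.8 kcal/mol plus 2.1 kcal/mol, that is 4.9 kcal/mol; at B3LYP-D3(BJ)/def2-TZVP the calculation gives 5.1 kcal/mol; the difference, 0.2 kcal/mol, is inside the margin.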